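Does the barrier of this ring closure depend on the level of theory I pick, and by how much?

Start from the two molecules as drawn. In `O=[C:4]=[CH:1]Cl`, C4 carries the doubly bonded oxygen and is doubly bonded to C1, and C1 carries the chlorine. In `[O:9]=[CH:7]CF`, C7 carries the fluoromethyl group and is doubly bonded to O9. The product `O=[C:4]1[O:9][C@H:7](CF)[C@@H:1]1Cl` has a four-membered ring made of C1, C4, O9 and C7, with the chlorine on C1 and the fluoromethyl group on C7. Two bonds form: C1-C7 and C4-O9. C1-C4 drops to a single bond, and C7-O9 drops to a single bond.

The saddle point between the two sides and the minima on both sides were optimised at B3LYP-D3(BJ)/def2-SVP. Every other level here is a single point on those structures. Two questions are open. How high is the barrier at each level? And how far does each of those numbers stand from the one at the level of the optimisation?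

Let us fix the reference. What follows is electronic energy at B3LYP-D3(BJ)/def2-SVP in the gas phase wherever nothing else is named, with each barrier counted from the separated molecules. There the calculation gives a barrier in electronic energy above the separated molecules at B3LYP-D3(BJ)/def2-SVP in the gas phase that comes to 13.9 kcal/mol. Now take the basis sets in turn, with the same functional in each. The first single point yields a barrier in electronic energy above the separated molecules at B3LYP-D3(BJ)/6-31G(d)//B3LYP-D3(BJ)/def2-SVP in the gas phase that comes to 12.7 kcal/mol. The next one yields a barrier in electronic energy above the separated molecules at B3LYP-D3(BJ)/def2-TZVP//B3LYP-D3(BJ)/def2-SVP in the gas phase that comes to 16.8 kcal/mol. Two other levels pair that last basis set with other functionals. The first of them comes to a barrier in electronic energy above the separated molecules at M06-2X/def2-TZVP//B3LYP-D3(BJ)/def2-SVP in the gas phase that comes to 19.0 kcal/mol, and the second to a barrier in electronic energy above the separated molecules at PBE0-D3(BJ)/def2-TZVP//B3LYP-D3(BJ)/def2-SVP in the gas phase that comes to 13.8 kcal/mol. The final level returns to the basis set of the optimisation with another functional. For that pairing the computed result is a barrier in electronic energy above the separated molecules at ωB97X-D/def2-SVP//B3LYP-D3(BJ)/def2-SVP in the gas phase that comes to 18.3 kcal/mol.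

What about the product side, in the same order of levels? The level of the optimisation comes with a reaction energy of -38.6 kcal/mol in electronic energy between the separate, relaxed molecules of the two sides at B3LYP-D3(BJ)/def2-SVP in the gas phase. The two basis sets then give a reaction energy of -39.3 kcal/mol in electronic energy between the separate, relaxed molecules of the two sides at B3LYP-D3(BJ)/6-31G(d)//B3LYP-D3(BJ)/def2-SVP in the gas phase and a reaction energy of -32.2 kcal/mol in electronic energy between the separate, relaxed molecules of the two sides at B3LYP-D3(BJ)/def2-TZVP//B3LYP-D3(BJ)/def2-SVP in the gas phase. Next stand a reaction energy of -37.3 kcal/mol in electronic energy between the separate, relaxed molecules of the two sides at M06-2X/def2-TZVP//B3LYP-D3(BJ)/def2-SVP in the gas phase and a reaction energy of -41.7 kcal/mol in electronic energy between the separate, relaxed molecules of the two sides at PBE0-D3(BJ)/def2-TZVP//B3LYP-D3(BJ)/def2-SVP in the gas phase. Closing the series is a reaction energy of -42.8 kcal/mol in electronic energy between the separate, relaxed molecules of the two sides at ωB97X-D/def2-SVP//B3LYP-D3(BJ)/def2-SVP in the gas phase.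

Now the second question, with the barriers set against the reference, basis sets again at the start. In electronic energy in the gas phase, the change from B3LYP-D3(BJ)/def2-SVP to B3LYP-D3(BJ)/6-31G(d)//B3LYP-D3(BJ)/def2-SVP lowers the barrier, counted from the separated molecules, by 1.2 kcal/mol. For the next basis set, in electronic energy in the gas phase, the change from B3LYP-D3(BJ)/def2-SVP to B3LYP-D3(BJ)/def2-TZVP//B3LYP-D3(BJ)/def2-SVP raises the barrier, counted from the separated molecules, by 2.9 kcal/mol. Turning to the other functionals, in electronic energy in the gas phase, the change from B3LYP-D3(BJ)/def2-SVP to M06-2X/def2-TZVP//B3LYP-D3(BJ)/def2-SVP raises the barrier, counted from the separated molecules, by 5.1 kcal/mol. For the level after that, in electronic energy in the gas phase, the change from B3LYP-D3(BJ)/def2-SVP to PBE0-D3(BJ)/def2-TZVP//B3LYP-D3(BJ)/def2-SVP moves the barrier, counted from the separated molecules, by 0.1 kcal/mol, which counts as about the same. Finally, in electronic energy in the gas phase, the change from B3LYP-D3(BJ)/def2-SVP to ωB97X-D/def2-SVP//B3LYP-D3(BJ)/def2-SVP raises the barrier, counted from the separated molecules, by 4.4 kcal/mol.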